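`F[C:3]([CH:1]=[CH2:6])=[CH2:4].COC(=O)[CH:7]=[CH2:8]>>COC(=O)[C@H:7]1[CH2:4][C:3](F)=[CH:1][CH2:6][CH2:8]1`

`C[C:3]([CH:1]=[CH2:6])=[CH2:4].COC(=O)[CH:7]=[CH2:8]>>COC(=O)[C@H:7]1[CH2:4][C:3](C)=[CH:1][CH2:6][CH2:8]1`

The two reactions drawn here belong to one class: read from left to right, each is a Diels-Alder reaction.

The single change between the two structures sits on C3 of the diene: the fluoro member carries a fluorine atom there, the methyl member a methyl group. Everything else is the same. In each member the diene is a chain of four carbons, C6, C1, C3 and C4, drawn with a double bond at each end of the chain and a single bond, C1-C3, in the middle. Its partner in both is methyl acrylate, whose double bond joins C8 and C7; C7 bears the ester group and C8 is a methylene end. In both reactions C6-C8 forms and C4-C7 forms, and no bond breaks outright. C6-C1 drops to a single bond, C3-C4 drops to a single bond, C8-C7 drops to a single bond, and C1-C3 rises to a double bond. The changed group stands on an inner carbon of the diene: C3 takes part in no new bond, and it is the direct neighbour of C4, which does. Each product is a six-membered carbon ring, a cyclohexene, with its ring double bond between C1 and C3. The fluorine atom or the methyl group stays on C3, the ester group stays on C7, and C4 lies between those two carbons in the ring.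

At 1.0 kcal/mol or less a gap counts as too close to call; the barriers are told at B3LYP-D3(BJ)/def2-SVP, in the gas phase, all of them; both kinds of energy rest on the geometries computed at B3LYP-D3(BJ)/def2-SVP, and the harmonic frequencies are computed there too; for either member a barrier is the height above the separated molecules; a free energy here means 298.15 K and an ideal gas at 1 atm for every molecule; the free energy, unlike the electronic energy, counts that two separate molecules give up free motion to reach one saddle point. The members are compared by their exo transition states, and the endo ones are left out. In electronic energy one finds a barrier of 12.1 kcal/mol for the fluoro member and of 11.6 kcal/mol for the methyl member, a gap of 0.5 kcal/mol: too close to call. In free energy, the fluoro member has a barrier of 26.7 kcal/mol and the methyl member one of 25.4 kcal/mol; between the two lies a gap of 1.3 kcal/mol, the methyl member being the lower. The fluoro member's barrier moves by +14.6 kcal/mol from electronic energy to free energy, the methyl member's by +13.8 kcal/mol; the gap, the methyl member's barrier less the fluoro member's, goes from -0.5 kcal/mol to -1.3 kcal/mol: a move of 0.8 kcal/mol. Among 3,505 counted pairs that 3,749 reactions of the class form, a barrier's move has a median size of 15.0 kcal/mol, a gap's move one of 0.3 kcal/mol, and eight of ten gaps move by no more than 0.7 kcal/mol; the order that is called in electronic energy, in 2,051 pairs, stands in free energy in 1,832, is turned round in 1 and is too close to call in 218; this pair is among those counted. Where a further pair of the class comes in, the gap in electronic energy stands for the gap in free energy, give or take 0.7 kcal/mol in eight cases of ten; against a gap's 0.3 kcal/mol, a barrier's own median move is 15.0 kcal/mol: twice as much or more; these numbers leave aside how near the harmonic treatment comes to the truth. The gap of this pair moves by 0.8 kcal/mol, which lies beyond the 0.7 kcal/mol of eight in ten; the order of the two is too close to call in electronic energy and called in free energy, with the methyl member the lower.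

How often such an estimate holds was counted on some computed cases of the class; for further cases it may hold less often.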